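What actually happens, atom by atom, when these two molecules meet?

Let us take it slowly and begin with what the drawing tells us. The reaction as drawn is `[CH:5]#[N+:1][CH2-:4].CCOC[C:2]#[CH:9]>>CCOC[C:2]1=[CH:9][CH:5]=[N:1][CH2:4]1`. As drawn, from left to right, this step is a 1,3-dipolar cycloaddition of a nitrile ylide to an alkyne.

Look at the left-hand molecule, `[CH:5]#[N+:1][CH2-:4]`, a chain of three heavy atoms. N1 stands in the middle and carries the formal positive charge. C4, at one end, is a methylene carbon with the formal negative charge. C5, at the other end, carries one hydrogen and is joined to N1 by a triple bond.

Now take the right-hand molecule, `CCOC[C:2]#[CH:9]`. C9 is the terminal alkyne carbon and carries one hydrogen. C2 is the inner alkyne carbon, and next to it sits a methylene group linked through oxygen to an ethyl group, so an ethoxymethyl chain hangs on C2.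

Compare these with the product, `CCOC[C:2]1=[CH:9][CH:5]=[N:1][CH2:4]1`. The drawn product holds a five-membered ring and carries no formal charges. Going round that ring from C2, we pass C9, C5, N1 and C4 and return to C2. Two bonds form to make it: C5-C9 and C4-C2. C9-C2, a triple bond in the alkyne, is drawn as a double bond in the ring, and so is C5-N1, a triple bond in the nitrile ylide. The ethoxymethyl chain stays on C2, and C4 is now a ring methylene between N1 and C2.

The drawing leaves the numbers open, and for those we turn to the calculation. What follows is electronic energy at B3LYP-D3(BJ)/def2-SVP in the gas phase wherever nothing else is named, with each barrier counted from the complex of the two partners. The bond orders are of Wiberg's kind, in the IAO basis and the charges are IAO charges.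

Turn to the gaps between the atoms that must bond, C5 with C9 and C4 with C2: at 25% of the stretch of the path in which the bonds change the electronic energy at B3LYP-D3(BJ)/def2-SVP in the gas phase is 9.6 kcal/mol above the complex of the two partners, with C5-C9 at 2.43 Å (bond order 0.22), C4-C2 at 2.52 Å (0.19).

Where does the transition state lie? The transition state comes at 26% of the stretch of the path in which the bonds change. How far have the bond changes come at that place? Judged by how far the bond changes have come at the transition state, 20% on average (under 40% early, over 60% late), the transition state is early; the per cent of the stretch says where it lies on the way, which is another measure. And how high is the barrier? The climb comes out as a 9.6 kcal/mol barrier in electronic energy above the complex of the two partners at B3LYP-D3(BJ)/def2-SVP in the gas phase. Beside it stands an 11.3 kcal/mol barrier in electronic energy above the complex of the two partners at ωB97M-V/def2-TZVP//B3LYP-D3(BJ)/def2-SVP in the gas phase. The path has a single stage.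

Return to C5, C9, C4 and C2 once more: at 74% of the stretch of the path in which the bonds change the electronic energy at B3LYP-D3(BJ)/def2-SVP in the gas phase is 34.2 kcal/mol below the complex of the two partners, with C5-C9 at 1.83 Å (bond order 0.86), C4-C2 at 1.97 Å (0.79). Note that the point at 74% of that stretch is not the path's end: its energy stands 55.3 kcal/mol above the minimum at the product end of the path. The calculation gives a reaction energy in electronic energy between the minima at the two ends of the path at B3LYP-D3(BJ)/def2-SVP in the gas phase that comes to -89.5 kcal/mol.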